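`O=[C:7]=[CH:2]F.Fc1cc(F)cc([CH:5]=[O:4])c1`

What does exchanging the fluoro group on C2 for a methoxy group do to the barrier of this ring closure, and to the transition state at the top of it?

Let us put the fluoro member on the board: `O=[C:7]=[CH:2]F.Fc1cc(F)cc([CH:5]=[O:4])c1>>O=[C:7]1[C@@H:2](F)[C@H:5](c2cc(F)cc(F)c2)[O:4]1`. The aldehyde `[O:4]=[CH:5]c1cc(F)cc(F)c1` meets `O=[C:7]=[CH:2]F`, and the product `O=[C:7]1[O:4][C@@H:5](c2cc(F)cc(F)c2)[C@@H:2]1F` holds a four-membered ring. In the methoxy member `CO[CH:2]=[C:7]=O` takes the place of `O=[C:7]=[CH:2]F`, and the product is `CO[C@@H:2]1[C:7](=O)[O:4][C@H:5]1c1cc(F)cc(F)c1`. The aryl ring of the aldehyde is the same in both members. Two bonds form, C2-C5 and C7-O4. Now we ask where our change sits. The group stands directly on C2, an atom that gains a bond. C7, the neighbour of C2, gains the other new bond.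

We have two open questions on the board. Does the barrier respond to the swap at all? And at the transition state, which of the two new bonds differs between the members: the one on the carbon that carries the group, or the one on its neighbour?

We need energies now, and we fix their meaning: unless something else is named, an energy here is an electronic energy at ωB97M-V/def2-TZVP on geometries from B3LYP-D3(BJ)/def2-SVP in the gas phase, and a barrier is counted from the separated molecules. Turning to our pair, going from the fluoro member to the methoxy member raises the barrier in electronic energy above the separated molecules at ωB97M-V/def2-TZVP//B3LYP-D3(BJ)/def2-SVP in the gas phase by 1.2 kcal/mol, from 11.3 kcal/mol to 12.5 kcal/mol.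

Now each transition state in turn, beginning at the carbon that carries the group. The bond there is C2-C5. The computed fluoro structure has C2-C5 at 2.57 Å at the transition state of the fluoro member, and the methoxy structure has C2-C5 at 2.60 Å at the transition state of the methoxy member.

Then we step to the neighbour, C7, and its bond to O4. C7-O4 at the transition state of the fluoro member, 1.76 Å, is shorter than that bond at the transition state of the methoxy member, 1.85 Å.

How far have the two new bonds come, and how evenly? We need a yardstick for that: by bond order is meant the Wiberg bond order in the IAO basis, at B3LYP-D3(BJ)/def2-SVP. With it in hand, the two members are about the same in the mean share of their change in bond order that the two forming bonds have made and the synchronicity, all at the transition state. As for the place of the saddle point on the path, the transition state is early in both members.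

Where does each step end once the ring has closed? The reaction energy in electronic energy between the separate, relaxed molecules of the two sides at ωB97M-V/def2-TZVP//B3LYP-D3(BJ)/def2-SVP in the gas phase for the fluoro member, -42.1 kcal/mol, is lower than that for the methoxy member, -40.1 kcal/mol. The geometries carry an energy of their own as well, and here the barrier in electronic energy above the separated molecules at B3LYP-D3(BJ)/def2-SVP in the gas phase for the fluoro member, 5.9 kcal/mol, and that for the methoxy member, 5.8 kcal/mol, are about the same.

Does the barrier go along with the C7-O4 distance in this pair?

In this pair the lower barrier in electronic energy above the separated molecules at ωB97M-V/def2-TZVP//B3LYP-D3(BJ)/def2-SVP in the gas phase goes with the shorter C7-O4 distance at the transition state.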